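`CCC/[CH:6]=[CH:9]/[CH2:1][B:2](Cl)Cl>>CCC[C@H:6]([CH:9]=[CH2:1])[B:2](Cl)Cl`

`N#CC/[CH:6]=[CH:9]/[CH2:1][B:2](Cl)Cl>>N#CC[C@H:6]([CH:9]=[CH2:1])[B:2](Cl)Cl`

As drawn, from left to right, either reaction is a 1,3-borotropic shift of an allylboron compound.

Both reactions share one core: B2 carries two chlorines and is bonded to the methylene carbon C1, C1 is bonded to C9, and C9 is double-bonded to C6. In both, the B2-C6 bond forms and the B2-C1 bond breaks in the same step; C1-C9 rises to a double bond, and C9-C6 drops to a single bond. The one change is the group on C6: the propyl member has a three-carbon chain there, and the cyanomethyl member has a methylene carbon bearing the cyano group. That group sits directly on C6, an atom that gains a bond, and its own bonds are unchanged in the drawing. Each product has boron on C6, beside the varied group and a hydrogen, with C9 and C1 forming a terminal vinyl group.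

For either member a barrier is the height above the reactant at its lowest located minimum; no structure is optimised anew in the solvent model: the geometries are the gas-phase ones; the numbers compared are electronic energies at B3LYP-D3(BJ)/def2-SVP; at 1.0 kcal/mol or less a gap counts as too close to call.

In the gas phase the barrier is 23.0 kcal/mol for the propyl member and 24.7 kcal/mol for the cyanomethyl member; the propyl member's is the lower by 1.7 kcal/mol.

The propyl member comes to a barrier of 20.0 kcal/mol in a conductor-like polarizable continuum model of acetonitrile, the cyanomethyl member to one of 22.1 kcal/mol; between the two lies a gap of 2.1 kcal/mol, the propyl member being the lower.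

The barriers move by -3.0 kcal/mol for the propyl member and by -2.6 kcal/mol for the cyanomethyl member between the gas phase and the conductor-like model of acetonitrile; with its sign, as the cyanomethyl member's barrier less the propyl member's, the gap reads +1.7 kcal/mol and then +2.1 kcal/mol: a move of 0.4 kcal/mol.

Across 130 counted pairs of 95 reactions in this class, a gap moves by 0.3 kcal/mol in the median where a barrier moves by 2.6 kcal/mol (sizes alone), and by 0.5 kcal/mol or less in eight pairs of ten; among the 88 pairs with a called gap in the gas phase the order is the same in the conductor-like model of acetonitrile for 82, the other way round for none and too close to call for 6; this pair is among those counted.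

Should a further pair of this class come up, take the gap in the gas phase as the estimate of the gap in the conductor-like model of acetonitrile, usually to within 0.5 kcal/mol; a barrier by itself moves by 2.6 kcal/mol in the median, at least twice as far as a gap (0.3 kcal/mol); none of these numbers says how accurate the continuum model is.

This pair's gap moves by 0.4 kcal/mol, within the allowance of 0.5 kcal/mol; the propyl member has the lower barrier in the gas phase and in the conductor-like model of acetonitrile alike: the order holds.

How often such an estimate holds was counted on some computed cases of the class; for further cases it may hold less often.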